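At the reactant end of the path, before any bond has started to change, two molecules are present: `[CH:8]#[N+:9][NH-:1]` and `Fc1cc(F)cc([C:5]#[N:4])c1`. The whole change is `[CH:8]#[N+:9][NH-:1].Fc1cc(F)cc([C:5]#[N:4])c1>>Fc1cc(F)cc(-[c:5]2[nH:1][n:9][cH:8][n:4]2)c1`. The step drawn here, read from left to right, is a 1,3-dipolar cycloaddition of a nitrile imine to a nitrile.

The nitrile imine is a chain of three heavy atoms, C8, N9 and N1. C8 is a terminal carbon with one hydrogen, and a triple bond joins it to N9. N9 bears a formal positive charge and carries no hydrogen. N1, at the other end of the chain, bears a formal negative charge and one hydrogen, and a single bond joins it to N9. The hydrogens on C8 and N1 are the only substituents of the chain.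

The nitrile is a benzonitrile with two fluorine atoms on its benzene ring. Its cyano group consists of C5 and N4, joined by a triple bond. C5 is bonded to a carbon of the benzene ring, and N4 is terminal and carries no substituent. The two ring carbons next to the point of attachment bear hydrogen. The two fluorine atoms stand meta to the cyano group, on either side of the ring carbon para to it. The difluorophenyl group is therefore the one substituent on the reacting atoms of the nitrile.

Two bonds form in this step. C8-N4 forms between the carbon end of the chain and the nitrogen of the cyano group, and N1-C5 forms between the nitrogen end of the chain and the carbon of the cyano group. The atoms of N9-N1, C8-N9 and N4-C5 stay bonded from one end of the path to the other. C8-N9 and N4-C5 are drawn as triple bonds in the reactants and as ring bonds in the product.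

The product is a neutral triazole with no formal charges, and its ring runs C5, N1, N9, C8, N4 and back to C5. N1 and C8 each keep their hydrogen, C5 keeps the difluorophenyl group, and N9 and N4 carry no substituent. At the saddle point the reacting atoms form a ring of five atoms: C8, N9, N1, C5 and N4.

Energies are electronic, at B3LYP-D3(BJ)/def2-SVP in the gas phase, counted from the complex of the two partners; how far a bond has come means the share made of its change in Wiberg bond order between the path's two ends. The barrier comes to 13.7 kcal/mol, the reaction energy to -76.4 kcal/mol. The saddle point has C8-N4 at 2.09 Å (bond order 0.29) and N1-C5 at 2.35 Å (bond order 0.19). On the mean the two forming bonds have come 18% of their way at the saddle point; the 47 steps of its class computed alike show a median of 17%, eight of ten between 15% and 18%: this step lies at the upper edge of that span, within a point of its end. Cut in two at their median reaction energy, -78.0 kcal/mol, these steps stand so: the more downhill half has its saddle points at a median of 17%, the other half at 17%: within a point of each other: in this class the two halves do not part; this step is of the less downhill half. Beside two other classes computed alike, from the most downhill on, each with its median reaction energy and the median of how far the bonds have come at its saddle points: this step's class, 47 steps: -78.0 kcal/mol, 17%; a 1,3-dipolar cycloaddition of a nitrile sulfide to a carbonyl group, 56 steps: -23.5 kcal/mol, 32%; a loss of carbon dioxide from a 1,3,4-oxadiazol-2(3H)-one to a nitrile imine, 89 steps: +38.3 kcal/mol, 70%. Eight of ten or more of the steps of this step's class keep within 2 points of its median; allow for as much on a next step of the class. At the more reliable ωB97M-V/def2-TZVP the median reaction energy for the 1,3-dipolar cycloaddition of a nitrile sulfide to a carbonyl group would be about -36 kcal/mol in place of -23.5 kcal/mol.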